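`N#[C:1][CH:8](N)[CH:3](O)[C:2](N)=O`

Four carbon atoms, C1, C8, C3 and C2, make up the ring of reacting atoms at the saddle point of this fragmentation. In the reactant `N#[C:1][CH:8](N)[CH:3](O)[C:2](N)=O` they stand in a chain. C8 bears the amino group and the cyano carbon C1. Its neighbour C3 bears the hydroxyl group and the amide carbon C2. The step written out is `N#[C:1][CH:8](N)[CH:3](O)[C:2](N)=O>>N/[CH:8]=[CH:3]/O.N#[C:1][C:2](N)=O`. C8-C1 breaks and C3-C2 breaks, while C2-C1 forms between the two carbon atoms that leave. C3-C8 rises to a double bond. What remains of the chain is the amino enol `N/C=C/O`, and the cyano and amide groups depart joined to each other as `N#CC(N)=O`.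

A review that quotes a barrier for such a step quotes it at some level of theory. The saddle point and the minima on both sides of it were optimised once only, and every other level enters as a single point on those structures. Two questions are then open for this case. What does a change of level do to the barrier of this one saddle point? And how high is the barrier at each level? For the energies that follow, the level is B3LYP-D3(BJ)/def2-SVP in the gas phase and the energies are given in electronic energy, unless something else is named; a barrier is counted from the minimum at the reactant end of the path.

The shifts are taken one level at a time, starting with the level that keeps the basis set of the geometry. For this saddle point, going from B3LYP-D3(BJ)/def2-SVP to B3LYP/def2-SVP//B3LYP-D3(BJ)/def2-SVP, in electronic energy in the gas phase, moves the barrier, counted from the minimum at the reactant end of the path, by 0.3 kcal/mol, which counts as about the same. Next comes a level that differs from the geometry's own in both parts of its name: going from B3LYP-D3(BJ)/def2-SVP to M06-2X/def2-TZVP//B3LYP-D3(BJ)/def2-SVP, in electronic energy in the gas phase, moves the barrier, counted from the minimum at the reactant end of the path, by 0.2 kcal/mol, which counts as about the same. For the last of the levels considered, going from B3LYP-D3(BJ)/def2-SVP to ωB97M-V/def2-TZVP//B3LYP-D3(BJ)/def2-SVP, in electronic energy in the gas phase, lowers the barrier, counted from the minimum at the reactant end of the path, by 1.9 kcal/mol.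

These statements concern four levels and a single saddle point, and nothing beyond that is shown. With the levels in the same order, the barrier in electronic energy above the minimum at the reactant end of the path in the gas phase, always with the saddle point and the minima on both sides as optimised at B3LYP-D3(BJ)/def2-SVP, comes to 67.9 kcal/mol at B3LYP-D3(BJ)/def2-SVP, 68.2 kcal/mol at B3LYP/def2-SVP, 67.7 kcal/mol at M06-2X/def2-TZVP and 66.0 kcal/mol at ωB97M-V/def2-TZVP.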